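In the nitrile sulfide `CC(=O)[C:1]#[N+:3][S-:4]`, the reacting carbon C1 bears an acetyl group, whose carbonyl carbon is bonded directly to C1. C1 is triply bonded to N3, which carries a positive formal charge, and the terminal atom S4 on N3 carries a negative formal charge. The partner, cyclobutanone `C1C[C:2](=[O:9])C1`, has its carbonyl carbon C2 as a member of a four-membered carbocycle, and C2 is doubly bonded to O9. The whole step, with its labels, is `CC(=O)[C:1]#[N+:3][S-:4].C1C[C:2](=[O:9])C1>>CC(=O)[C:1]1=[N:3][S:4][C:2]2(CCC2)[O:9]1`. The step drawn here, read from left to right, is a 1,3-dipolar cycloaddition of a nitrile sulfide to a carbonyl group.

The product `CC(=O)[C:1]1=[N:3][S:4][C:2]2(CCC2)[O:9]1` is one molecule that holds all the atoms of both reactants. Two bonds form: C1-O9 joins the carbon end of the nitrile sulfide to the carbonyl oxygen, and S4-C2 joins its sulfur end to the carbonyl carbon. They close a five-membered ring made up of C1, N3, S4, C2 and O9. C2 becomes a spiro centre, shared by this new ring and the four-membered carbocycle. O9-C2 drops to a single bond. C1-N3, triple on the reactant side, is drawn as a double bond in the product. Neither of these two links is severed. The formal charges on N3 and S4 are absent from the product, which is drawn neutral at every atom.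

Geometries, harmonic frequencies and energies are all computed at B3LYP-D3(BJ)/def2-SVP in the gas phase; for both reaction energies the reactant side's energy is taken off the product side's: a difference between the separate, relaxed molecules of the two sides; throughout this class two molecules become one. The correction of this step is +3.8 kcal/mol: its reaction energy is -32.0 kcal/mol in electronic energy and -28.2 kcal/mol with zero-point energy. The correction is a change in zero-point energy, the energy that every vibration keeps even at absolute zero: one molecule made from two has more vibrations than the two had together. Leaving the class aside and counting all 22,029 computed steps in which two molecules become one, none larger than 28 non-hydrogen atoms, the corrections centre on a median of +4.5 kcal/mol, with four in five between +3.4 kcal/mol and +5.6 kcal/mol; where no class is known, add 4.5 kcal/mol to the electronic reaction energy and keep a margin of 1.1 kcal/mol. That count is mostly of cycloadditions, though, and a whole class of any kind can lie outside its margin. In this class by itself 63 steps are counted: a median correction of +3.7 kcal/mol, with four in five from +3.1 kcal/mol to +4.6 kcal/mol; this step's own correction lies inside that range. The reaction energy with zero-point energy of a further step of this class is estimated by its electronic reaction energy plus 3.7 kcal/mol, the margin being 0.9 kcal/mol, that range's farthest reach from its median; it is the correction's spread that the margin measures: how accurate the reaction energy is at this level is another matter. Worked on this step, the rule by the count of molecules gives -27.5 kcal/mol; computed: -28.2 kcal/mol; 0.7 kcal/mol apart, inside the count's margin of 1.1 kcal/mol. The class's rule yields -32.0 kcal/mol plus 3.7 kcal/mol, that is -28.3 kcal/mol, and leaves 0.1 kcal/mol to the computed -28.2 kcal/mol: inside the class's margin of 0.9 kcal/mol; of the two the class's rule lands nearer. For steps of this kind the more reliable ωB97M-V/def2-TZVP puts the electronic reaction energy about 10 kcal/mol lower than B3LYP-D3(BJ)/def2-SVP does, which would make it about -42 kcal/mol for this step.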